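In `[N-:9]=[N+:6]=[O:5].C[C:1](C1CCC1)=[CH2:4]>>C[C@@:1]1(C2CCC2)[O:5][N:6]=[N:9][CH2:4]1`, the groups next to the reacting atoms all sit on one end of the alkene: C1 carries a methyl group and a cyclobutyl group, and C4, the other end of the double bond, is a methylene end with two hydrogens and no substituent. The cyclobutyl group is joined to C1 through one carbon of its four-membered ring. The partner is nitrous oxide, a chain of three atoms with O5 at one end, N6 in the centre and N9 at the other end. As drawn, N6 bears a formal positive charge, N9 a formal negative charge and O5 no charge, and double bonds link the central atom to both ends. The two ends of this chain add across the two ends of the alkene: O5-C1 forms at the substituted carbon, and N9-C4 forms at the methylene end in the same step. C1-C4 drops to a single bond, and O5-N6 drops to a single bond. The product holds a new ring of five atoms and no formal charges, and C1, with four different neighbours, is a stereocentre in it. This reaction's class has a card (a summary in numbers, counted over reactions of one class), which rests on 32 reactions of our own computing; each is, as drawn, a 1,3-dipolar cycloaddition of nitrous oxide to an alkene; without exception they pair nitrous oxide with N-allylmaleimide, or a monosubstituted or 1,1-disubstituted alkene; for each the path counted is the one that bonds the substituted carbon of the alkene to the oxygen end of the dipole. A barrier counts from the separated molecules; all energies are electronic, at ωB97M-V/def2-TZVP//B3LYP-D3(BJ)/def2-SVP in the gas phase. The card's median barrier is 27.8 kcal/mol, and eight of ten of its barriers lie between 27.0 kcal/mol and 28.4 kcal/mol. The card checks itself: one member is left out and estimated by the median of the rest, and so each in turn; the mean miss is 0.6 kcal/mol, and for 97% of the members the estimate comes within two kcal/mol. The estimate for this reaction is 27.8 kcal/mol: the median of the members beside it. For this reaction the calculation gives a barrier of 27.5 kcal/mol. Among the card's barriers this one lies inside the span that holds eight of ten. The estimate is 0.3 kcal/mol too high; this miss is smaller than the card's mean error, 0.6 kcal/mol. At the saddle point, the card has O5-C1 between 2.11 Å and 2.23 Å in eight of ten reactions and estimates 2.12 Å; calculated: 2.16 Å; the card has N9-C4 between 1.91 Å and 2.01 Å in eight of ten reactions and estimates 1.97 Å; calculated: 2.01 Å.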